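Take the bonds that have to be made and broken in `C=[C:3]([NH2:2])[NH:4][C:9]#N>>C=[C:3]=[NH:4].N#[C:9][NH2:2]`, and read them straight off the labels. N2-C9 forms as a new bond. N4-C9 breaks, and C3-N2 breaks. N4-C3 rises to a double bond. What do you see when you trace the atoms? The amino nitrogen N2 starts on C3 and ends on the cyano carbon C9, while N4, which links C3 to C9 in the reactant, stays on C3. One molecule becomes two, `C=[C:3]=[NH:4]` and `N#[C:9][NH2:2]`. The methylene carbon carries no label, and none of these bonds touches it. At the saddle point the reacting atoms N2, C3, N4 and C9 form a ring of four atoms.

That saddle point and the minima on both sides were optimised at B3LYP-D3(BJ)/def2-SVP, and every other level you meet here is a single point on those geometries. Two questions are open. How high is the barrier of this step? And how far does that number differ from level to level?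

The level is B3LYP-D3(BJ)/def2-SVP in the gas phase and the energies are given in electronic energy, unless something else is named; a barrier is counted from the minimum at the reactant end of the path.

Take the shifts before the barriers, one level at a time. In electronic energy in the gas phase, the change from B3LYP-D3(BJ)/def2-SVP to M06-2X/def2-TZVP//B3LYP-D3(BJ)/def2-SVP moves the barrier, counted from the minimum at the reactant end of the path, by 0.1 kcal/mol, which counts as about the same. And the other single point on the same structures? In electronic energy in the gas phase, the change from B3LYP-D3(BJ)/def2-SVP to ωB97M-V/def2-TZVP//B3LYP-D3(BJ)/def2-SVP lowers the barrier, counted from the minimum at the reactant end of the path, by 1.6 kcal/mol.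

Now the barriers themselves, in the same order, beginning with the level of the geometry. How high is the step there? The calculation gives a 70.4 kcal/mol barrier in electronic energy above the minimum at the reactant end of the path at B3LYP-D3(BJ)/def2-SVP in the gas phase. For the single point you met next, you get a 70.5 kcal/mol barrier in electronic energy above the minimum at the reactant end of the path at M06-2X/def2-TZVP//B3LYP-D3(BJ)/def2-SVP in the gas phase. The remaining single point gives a 68.8 kcal/mol barrier in electronic energy above the minimum at the reactant end of the path at ωB97M-V/def2-TZVP//B3LYP-D3(BJ)/def2-SVP in the gas phase.

Now the other end of the path. What separates its two minima, level by level? The geometry's own level gives a reaction energy of 21.2 kcal/mol in electronic energy between the minima at the two ends of the path at B3LYP-D3(BJ)/def2-SVP in the gas phase. Next comes a reaction energy of 19.5 kcal/mol in electronic energy between the minima at the two ends of the path at M06-2X/def2-TZVP//B3LYP-D3(BJ)/def2-SVP in the gas phase. The third value is a reaction energy of 18.9 kcal/mol in electronic energy between the minima at the two ends of the path at ωB97M-V/def2-TZVP//B3LYP-D3(BJ)/def2-SVP in the gas phase.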